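At the reactant end of the path stand two separate partners, `C[N+:1](=[CH2:8])[CH2-:6]` and `C[C:3]#[C:4]c1ccc(C#N)cc1`, and this discussion begins there, with their structures as drawn. In the first, N1 carries a methyl group and is joined to two methylene carbons, C8 and C6; the formal positive charge sits on N1 and the formal negative charge on C6. In the second, C3 and C4 are joined by a triple bond, with a methyl group on C3 and, on C4, a benzene ring that bears a cyano group at the position opposite.

The step as drawn is `C[N+:1](=[CH2:8])[CH2-:6].C[C:3]#[C:4]c1ccc(C#N)cc1>>C[N:1]1[CH2:8][C:3](C)=[C:4](c2ccc(C#N)cc2)[CH2:6]1`.

As drawn, from left to right, this step is a 1,3-dipolar cycloaddition of an azomethine ylide to an alkyne.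

Two bonds form, C8-C3 and C6-C4, and they close a five-membered ring of N1, C8, C3, C4 and C6. C8-N1, drawn double in the reactant, drops to a single bond. C3-C4, drawn triple in the reactant, is drawn double in the product. The formal charges on N1 and C6 are absent from the drawn product, where N1 keeps its methyl group, C3 its methyl group and C4 its benzene ring. The cyano group lies outside the atoms that react, and none of its bonds is drawn as changing. The drawing fixes which bonds are involved; it leaves open how the energy runs between the two ends of the path, and in what sequence C8-C3 and C6-C4 take shape. Those matters belong to the calculation.

The setting, unless another is named: electronic energy, B3LYP-D3(BJ)/def2-SVP, the gas phase, with a barrier measured from the complex of the two partners. Here by bond order is meant the Wiberg bond order in the IAO basis, by charge the IAO charge.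

The atoms to look at are C8, C3, C6 and C4. 1% of the way along the stretch of the path in which the bonds change, the electronic energy at B3LYP-D3(BJ)/def2-SVP in the gas phase lies 1.3 kcal/mol above the complex of the two partners; C8-C3 measures 2.77 Å (bond order 0.08), C6-C4 measures 2.88 Å (0.05).

Where along this stretch does the transition state lie? The transition state comes at 22% of the stretch of the path in which the bonds change. The two forming bonds have made 16% of their change in bond order at the transition state, on average: by that measure (under 40% early, over 60% late) it is early; where it lies on the way, in per cent of the stretch, is another measure.

How high does that saddle point stand? The calculation gives a 2.3 kcal/mol barrier at B3LYP-D3(BJ)/def2-SVP in the gas phase, in electronic energy, above the complex of the two partners, set beside a 4.2 kcal/mol barrier at ωB97M-V/def2-TZVP//B3LYP-D3(BJ)/def2-SVP in the gas phase, in electronic energy, above the complex of the two partners.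

Do C8-C3 and C6-C4 change together, or one after the other? Along the path C6-C4 lags behind C8-C3. C8-C3 has made half of its change by 42% of the stretch of the path in which the bonds change, and C6-C4 has made half of its change by 61% of that stretch. Along the path the bonds change in one stage.

C8, C3, C6 and C4 are again the atoms to look at. 75% of the way along the stretch of the path in which the bonds change, the electronic energy at B3LYP-D3(BJ)/def2-SVP in the gas phase lies 33.8 kcal/mol below the complex of the two partners; C8-C3 measures 1.60 Å (bond order 0.92), C6-C4 measures 2.00 Å (0.69). The path goes on beyond the point at 75% of that stretch: the energy there is still 42.5 kcal/mol above the minimum at the product end of the path. The computed step has a reaction energy of -76.3 kcal/mol at B3LYP-D3(BJ)/def2-SVP in the gas phase, in electronic energy, between the minima at the two ends of the path.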